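`CC(=O)/[CH:3]=[N+:9](/C)[O-:1].CC(=O)N[C:7](C)=[CH2:5]`

Look at the ring of five atoms that the reacting atoms form at the saddle point: O1, N9, C3, C7 and C5, in the step `CC(=O)/[CH:3]=[N+:9](/C)[O-:1].CC(=O)N[C:7](C)=[CH2:5]>>CC(=O)N[C@@:7]1(C)[C@@H:3](C(C)=O)[N:9](C)[O:1][CH2:5]1`. The step drawn here, read from left to right, is a 1,3-dipolar cycloaddition of a nitrone to an alkene.

What can you read off the drawing? On the left-hand partner, C3 carries the acetyl group and a double bond to N9. N9 carries a methyl group and a formal positive charge, and O1 carries a formal negative charge. On the other partner, C7 carries a methyl group and the acetylamino group, and C5 is the methylene end of the double bond to C7. Which bonds must form? Two: C3-C7 and O1-C5. C3-N9 drops to a single bond, and so does C7-C5. The product, `CC(=O)N[C@]1(C)CON(C)[C@@H]1C(C)=O`, holds a ring of five atoms with nitrogen bonded to oxygen.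

The saddle point is endo, with the carbonyl of the acetyl group on C3 s-trans to the reacting C3-N9 double bond. Where was it found? The saddle point and the minima on both sides were optimised at B3LYP-D3(BJ)/def2-SVP in the gas phase. B3LYP/def2-SVP and B3LYP/6-31G(d) enter as single points on those same structures. Two questions are open for you. What happens to the barrier when you leave the geometry's own level? And how high is the barrier at each level?

Unless something else is named, an energy here is an electronic energy at B3LYP-D3(BJ)/def2-SVP in the gas phase and a barrier is counted from the complex of the two partners.

Take the shifts now, changing the name of the level one part at a time. With B3LYP-D3(BJ)/def2-SVP as the reference, B3LYP/def2-SVP//B3LYP-D3(BJ)/def2-SVP gives a barrier, counted from the complex of the two partners, that is 3.1 kcal/mol higher, in electronic energy in the gas phase. Now change the basis set as well. With B3LYP-D3(BJ)/def2-SVP as the reference, B3LYP/6-31G(d)//B3LYP-D3(BJ)/def2-SVP gives a barrier, counted from the complex of the two partners, that is 2.3 kcal/mol higher, in electronic energy in the gas phase.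

How high is the barrier, then? Start from the geometry's own level. The calculation gives a barrier of 26.4 kcal/mol at B3LYP-D3(BJ)/def2-SVP in the gas phase, in electronic energy, above the complex of the two partners. Next comes a barrier of 29.5 kcal/mol at B3LYP/def2-SVP//B3LYP-D3(BJ)/def2-SVP in the gas phase, in electronic energy, above the complex of the two partners. The third of the three is a barrier of 28.7 kcal/mol at B3LYP/6-31G(d)//B3LYP-D3(BJ)/def2-SVP in the gas phase, in electronic energy, above the complex of the two partners.

And the two ends of the path? Keep the same order of levels. For the ring closure you find a reaction energy of -6.0 kcal/mol at B3LYP-D3(BJ)/def2-SVP in the gas phase, in electronic energy, between the minima at the two ends of the path. Next comes a reaction energy of -4.0 kcal/mol at B3LYP/def2-SVP//B3LYP-D3(BJ)/def2-SVP in the gas phase, in electronic energy, between the minima at the two ends of the path. The third is a reaction energy of -5.6 kcal/mol at B3LYP/6-31G(d)//B3LYP-D3(BJ)/def2-SVP in the gas phase, in electronic energy, between the minima at the two ends of the path. Endo and exo go by the alkene's methyl group here, and not by its amide group. Outside that comparison, ωB97M-V/def2-TZVP, which benchmarks usually find more accurate, gives this step a reaction energy of -16.2 kcal/mol on the same geometries.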